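Student: How high is the barrier for turning `[CH-:7]=[O+:2][CH2:9][CH2:1]C` into `CC(C)C=O`, and what does the transition state look like?

Tutor: Let us begin with a forecaster who saw only the drawn structures. The forecaster reasoned that a charge-separated reactant collapses here into a neutral carbonyl compound. It reasoned that the step should therefore release a great deal of energy. The forecaster thought that four bonds changing at once, a hydrogen shift and a carbon-oxygen cleavage among them, should cost something, yet it expected a barrier that would not be prohibitive. From the expected release of energy the forecaster concluded that the transition state should be early. It expected C1-H1 to be stretched only a little there, and it expected C9-H1 to be long still.

Now read the structures yourself, with the labels: `C[CH2:1][CH2:9][O+:2]=[CH-:7]>>C[CH:1]([CH:7]=[O:2])[CH3:9]`. In the reactant, O2 carries the formal positive charge and C7 the formal negative one; C9 is bonded to O2 and to C1, and H1 sits on C1. In the product, C7 is bonded to C1 as the carbon of the aldehyde group, and the former H1 sits on C9, which has become a methyl group. Between the two pictures C1-H1 breaks and C9-O2 breaks, while C1-C7 forms and C9-H1 forms. At the transition state the reacting atoms form a ring of five atoms.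

The saddle point and the energies at ωB97X-D3/def2-TZVP are those of the data set of Grambow, Pattanaik and Green: electronic energies with zero-point energy in the gas phase, each side as the set optimised it. The set checked that the motion of the imaginary mode fits the bonds that change and reports no path followed down from the saddle point. Bond orders (Wiberg, IAO basis) and IAO charges are ours, at B3LYP-D3(BJ)/def2-SVP on the set's geometries, as is any energy named at that level. The set lists the step the other way round, so the barrier at the set's level is counted from the set's energies of the saddle point and of the side told here as the reactant.

Take the hydrogen to begin with. The optimised structures show a C1-H1 distance of 1.09 Å in the reactant and a C1-H1 distance of 1.28 Å at the transition state. On this breaking bond: the forecast of 1.24 Å for C1-H1 came out 0.04 Å too short, which counts as a hit. On the other side of H1, the saddle point has a C9-H1 distance of 1.41 Å, to be set beside a C9-H1 distance of 1.09 Å in the product. The blind forecast of 1.48 Å for C9-H1 at the transition state came out 0.07 Å too long, which counts as a hit.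

Next come the two bonds among the heavy atoms. The carbon-oxygen bond shows a C9-O2 distance of 1.45 Å in the reactant and a C9-O2 distance of 2.05 Å at the transition state. For the new carbon-carbon bond the calculation finds a C1-C7 distance of 2.34 Å, against a C1-C7 distance of 1.51 Å in the product.

Lengths of different kinds of bond are awkward to set against each other, and bond orders serve for that. At the saddle point: the bond order of C1-H1 at the transition state, 0.50, is larger than that of C9-O2, 0.32, and the bond order of C9-H1 at the transition state, 0.38, is larger than that of C1-C7, 0.26. The bond that stays throughout appears as C7-O2 with a bond order of 1.87 at the transition state. Counted as shares of each bond's change, C9-O2 has made 65% of its change in bond order, and C1-H1 has made 47% of its change in bond order. For the forming pair, C9-H1 has made 39% of its change in bond order, and C1-C7 has made 25% of its change in bond order. Two of these pairs can be ranked: at the transition state, C9-O2 is further along than C1-C7, and C9-O2 is further along than C9-H1 at the transition state. The overall figure follows: on average the four forming and breaking bonds stand at 44% of their change in bond order at the transition state. As to where the saddle point stands between the two sides, the blind forecast that the transition state would be early does not hold: the saddle point is central.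

The motion at the saddle point has a single imaginary frequency of 1172i cm-1.

Last, the energies you asked about. Between reactant and product the calculation gives a reaction energy that comes to -66.2 kcal/mol. For the way back there is a reverse barrier above the product that comes to 117.1 kcal/mol. In the direction of your question the saddle point stands at a barrier of 50.9 kcal/mol above the reactant. Here the blind forecast of 29.0 kcal/mol for the barrier came out 21.9 kcal/mol too low.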